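The reactant `C#[C:2][CH2:1][C:3](=[O:4])O` carries two groups around one methylene carbon. C1 is that methylene; it is bonded on one side to C2, the inner carbon of a terminal ethynyl group, and on the other side to C3, the carbon of a carboxylic acid group. C3 bears a hydroxyl group and the carbonyl oxygen O4. In the product `C#[C:2][O:4][C:3](=[CH2:1])O` the ethynyl group sits on O4, and C1 has become a terminal methylene end. Written with labels, the step is `C#[C:2][CH2:1][C:3](O)=[O:4]>>C#[C:2][O:4][C:3](O)=[CH2:1]`. As drawn, O4-C2 forms and C1-C2 breaks, while C3-C1 rises to a double bond and C3-O4 drops to a single bond. The reacting atoms C1, C2, C3 and O4 make up a ring of four atoms at the transition state.

What would one expect from these structures alone? The forecaster pictured the ethynyl group swinging across the frame of C1, C3 and O4 through a small cyclic arrangement. It reasoned that a linear carbon could not easily offer a second lobe to the far end (probably a mistake, since the alkyne's π system gives C2 another orbital that can overlap with O4), and from this that no orbital help should be available and the barrier should be very high. The forecaster judged the product to be a poorer arrangement than the acid, and it reasoned that this should push the transition state toward the product side. The forecaster argued that the migrating group must travel a considerable distance, so the breaking of the old bond should run ahead of the making of the new one. The forecaster assumed that both changes would pass through one saddle, with no intermediate and no plateau.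

The path itself can now be followed from the reactant end. For what comes next, the level is B3LYP-D3(BJ)/def2-SVP in the gas phase and the energies are given in electronic energy, unless something else is named; a barrier is counted from the minimum at the reactant end of the path. For the bonds, the bond orders are of Wiberg's kind, in the IAO basis.

The place to look at in the opening part of the stretch is the contact between the carbonyl oxygen and the inner alkyne carbon, set beside the bond that ties that carbon to the methylene: at 23% of the stretch of the path in which the bonds change the electronic energy at B3LYP-D3(BJ)/def2-SVP in the gas phase is 66.5 kcal/mol above the minimum at the reactant end of the path, with O4-C2 at 1.80 Å (bond order 0.28), C1-C2 at 1.55 Å (0.98).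

Where does the saddle point stand on this stretch? The calculation answers that the transition state lies at 64% of the stretch of the path in which the bonds change. The climb to it comes out as a 96.0 kcal/mol barrier in electronic energy above the minimum at the reactant end of the path at B3LYP-D3(BJ)/def2-SVP in the gas phase. A single-point energy on the same geometry yields a 98.1 kcal/mol barrier in electronic energy above the minimum at the reactant end of the path at ωB97M-V/def2-TZVP//B3LYP-D3(BJ)/def2-SVP in the gas phase. On the height of the saddle, the blind forecast of 70.0 kcal/mol for the barrier in electronic energy above the minimum at the reactant end of the path at B3LYP-D3(BJ)/def2-SVP in the gas phase came out 26.0 kcal/mol too low. The blind forecast that the transition state would be late holds: judged by how far the bond changes have come, the transition state is late.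

Beyond the saddle point the same two contacts remain the ones to watch, now on the product side: at 74% of the stretch of the path in which the bonds change the electronic energy at B3LYP-D3(BJ)/def2-SVP in the gas phase is 93.2 kcal/mol above the minimum at the reactant end of the path, with O4-C2 at 1.41 Å (bond order 0.92), C1-C2 at 1.99 Å (0.36).

Which of the two bonds moves first? In the computed path O4-C2 reaches half of its change at 42% of the stretch of the path in which the bonds change, whereas C1-C2 reaches half of its change at 65% of that stretch. Concerning the sequence, the blind forecast that C1-C2 would change before O4-C2 along the path does not hold: along the path O4-C2 changes before C1-C2. As to the number of stages, the forecast that the path would run in one stage holds: along the path the bonds change in one stage.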